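In `CC(C)(C1CC1)[C:6]#[CH:4].C[S:5][OH:1]>>CC(C)(C1CC1)[C:6](=[CH2:4])[S@:5](C)=[O:1]`, C4-H1 and C6-S5 form and O1-H1 breaks. As drawn, from left to right, this step is a syn addition of a sulfenic acid to an alkyne over five centres, giving the vinyl sulfoxide. The alkyne is terminal: C4 bears one hydrogen and is joined by a triple bond to C6, and C6 bears a quaternary carbon. That quaternary carbon carries two methyl groups and a cyclopropyl substituent. The cyclopropyl ring has three carbons and is attached through one of them. In the sulfenic acid, S5 bears a methyl group and O1, and O1 bears H1, the only hydrogen on oxygen. New in the product is a terminal methylene group on a carbon that bears sulfur: C4 now bears two hydrogens, the former H1 among them, C6 bears S5 and the quaternary carbon, and C4-C6 is drawn as a double bond. S5 now bears the methyl group, C6 and O1, with the sulfur-oxygen bond drawn double, and the sulfur is drawn as a stereocentre of one defined configuration. Both barriers are electronic energies in the gas phase, counted from the separated molecules, on geometries from B3LYP-D3(BJ)/def2-SVP. This step's barrier reads 14.5 kcal/mol at M06-2X/def2-TZVP and 13.8 kcal/mol at ωB97M-V/def2-TZVP, a move by -0.7 kcal/mol. In its class 338 steps are computed alike, median move -0.6 kcal/mol; eight of ten are found in the span from -1.1 kcal/mol to -0.3 kcal/mol: this step lies inside that span. For a next step of this class computed alike, add the class's median to its barrier at M06-2X/def2-TZVP and allow 0.5 kcal/mol either way for the barrier at ωB97M-V/def2-TZVP: in the class itself that held for eight of ten or more of the steps. Before anything is added, this step's two barriers stand 0.7 kcal/mol apart; the median puts the sum at 13.9 kcal/mol, a distance of 0.1 kcal/mol: within the allowance. This step is itself among the 338 steps counted.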